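In `N#C[C:8](=O)[CH2:5][CH3:3]>>[CH2:3]=[CH2:5].N#C[CH:8]=O`, C8-H3 forms, C3-H3 breaks and C5-C8 breaks. A carbon-hydrogen bond forms, a carbon-carbon bond breaks, a carbon-hydrogen bond breaks and a carbon-carbon single bond becomes a double bond: this pattern the step shares with the other members of its class, steps that start from one molecule, all from two public data sets, all recomputed at one level. The class takes in which changing bonds share an atom and leaves out all else in a structure; in size the members go up to 10 non-hydrogen atoms.

What is the reactant? It is one open-chain molecule. C3 is a methyl carbon that bears H3 and two other hydrogens, and its one carbon neighbour is C5. C5 is a methylene carbon, bonded to C3 and to C8. C8 is a carbonyl carbon: besides C5, it bears a doubly bonded oxygen and a cyano group.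

Where do the changing bonds lie in this chain? C3-H3 lies at the methyl end. C5-C8 is the single bond that joins the methylene carbon to the carbonyl carbon. C3 and C8 have no bond to each other, because C5 stands between them in the chain. C8-H3 joins the carbonyl carbon to the hydrogen drawn on C3.

What shape do the reacting atoms take at the saddle point? There, C3, C5, C8 and H3 form a ring of four atoms.

What is new in the products? The chain has become two molecules. One is ethene, where C3 and C5 are two methylene ends joined by a double bond. The other is formyl cyanide, where C8 now bears the former H3 beside its oxygen and cyano group.

In this class one molecule passes through the saddle point; its barriers here are measured from the minimum at the reactant end of the path, at B3LYP-D3(BJ)/def2-SVP, on that level's own geometries and harmonic frequencies, the gas ideal at 1 atm, 298.15 K. To the electronic barrier are added the changes in zero-point energy and thermal enthalpy and the entropy term, which is minus the temperature times the change in entropy. The electronic barrier of this step, 86.4 kcal/mol, becomes 83.8 kcal/mol in free energy: the correction amounts to -2.6 kcal/mol. 270 of this class's steps give a median correction of -3.1 kcal/mol; their middle four fifths span -6.1 kcal/mol to -2.0 kcal/mol; the step told here lies inside that range. A margin of 3.0 kcal/mol around the electronic barrier less 3.1 kcal/mol took in at least four in five of these steps: keep it for a further step. Here: 86.4 kcal/mol less 3.1 kcal/mol leaves 83.3 kcal/mol, against 83.8 kcal/mol computed: 0.5 kcal/mol apart, inside the margin.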